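How does the chlorine get from boron onto the alkyne in this step, and what happens on the way there?

Look at the bonds to be made and broken in `C[C:1]#[CH:8].C[B:5](Cl)[Cl:2]>>C/[C:1](=[CH:8]/[Cl:2])[B:5](C)Cl`: C1-B5 and C8-Cl2 form, and B5-Cl2 breaks. Now read the drawing atom by atom. On the left, C1 carries the methyl group and C8 carries the hydrogen, and the two are joined by the triple bond C1-C8. B5 holds a methyl group and two chlorines, and Cl2 is one of those chlorines. On the right, C1 carries its methyl group and holds B5 as well, C8 holds its hydrogen and Cl2, and C1-C8 is drawn as a double bond. B5 keeps its methyl group and the other chlorine, and those two bonds are drawn alike on both sides.

The step drawn here, read from left to right, is a haloboration of an alkyne, boron and the halogen adding to one side over four centres.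

Open at this stage are where the transition state lies along the path, how high it stands, and whether the bonds change together or one after the other. To follow the path, two conventions are needed. Unless something else is named, an energy here is an electronic energy at B3LYP-D3(BJ)/def2-SVP in the gas phase and a barrier is counted from the complex of the two partners. By bond order is meant the Wiberg bond order in the IAO basis, by charge the IAO charge.

Look at B5 and its neighbours C1 and Cl2, and at the gap from Cl2 to C8: the point at 25% of the stretch of the path in which the bonds change has an electronic energy at B3LYP-D3(BJ)/def2-SVP in the gas phase of 20.2 kcal/mol above the complex of the two partners, with 1.83 Å for C1-B5 (bond order 0.47), 2.53 Å for C8-Cl2 (0.10), 1.91 Å for B5-Cl2 (0.86).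

Where does the transition state lie? The transition state comes at 33% of the stretch of the path in which the bonds change. And how far have the bonds come there, judged by their orders? Early or late is judged here by the bond orders: on average the three forming and breaking bonds have come 42% of their way at the transition state (early under 40%, late over 60%), which makes it central; the place on the way, in per cent of the stretch, is a second measure. How does C1-B5 stand beside the other two at that point? At the transition state, C8-Cl2 is less advanced than C1-B5, and at the transition state, B5-Cl2 is less advanced than C1-B5.

How high is that transition state? The climb comes out as a 21.9 kcal/mol barrier above the complex of the two partners, in electronic energy at B3LYP-D3(BJ)/def2-SVP in the gas phase. Beside it stands a 23.4 kcal/mol barrier above the complex of the two partners, in electronic energy at ωB97M-V/def2-TZVP//B3LYP-D3(BJ)/def2-SVP in the gas phase.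

Do C8-Cl2 and B5-Cl2 change together or one after the other? Along the path C8-Cl2 and B5-Cl2 change together. How far along the stretch has each bond made its change? C1-B5 has made half of its change by 27% of the stretch of the path in which the bonds change; C8-Cl2 has made half of its change by 41% of that stretch; B5-Cl2 has made half of its change by 42% of that stretch. The path has a single stage.

Return to B5, C8 and Cl2 once more: the point at 99% of the stretch of the path in which the bonds change has an electronic energy at B3LYP-D3(BJ)/def2-SVP in the gas phase of 8.1 kcal/mol below the complex of the two partners, with 1.57 Å for C1-B5 (bond order 0.95), 1.76 Å for C8-Cl2 (1.01), 2.94 Å for B5-Cl2 (0.05).

At 99% of that stretch the path is not yet at its end: the energy there lies 2.0 kcal/mol above the minimum at the product end of the path. The step has a -10.1 kcal/mol reaction energy between the minima at the two ends of the path, in electronic energy at B3LYP-D3(BJ)/def2-SVP in the gas phase.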